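`O=[C:1]=[CH:6]Cl.CCC(C)=[C:8]=[O:3]`

What has to be made and what broken among C6-C8, C1-O3, C6-C1 and C8-O3 in `O=[C:1]=[CH:6]Cl.CCC(C)=[C:8]=[O:3]>>CC/C(C)=[C:8]1/[C@H:6](Cl)[C:1](=O)[O:3]1`? The step drawn here, read from left to right, is a [2+2] cycloaddition of two ketenes to a 4-alkylidene beta-lactone (the diketene type).

What stands on the left? Two ketenes. The one holding C1 and C6 is chloroketene: C1 is its central carbon, double-bonded to an oxygen and to C6, and C6 carries a chlorine and a hydrogen. The one holding C8 and O3 is ethylmethylketene: C8 is double-bonded to O3 and to a carbon that carries a methyl group and an ethyl group.

What stands on the right? One molecule with one four-membered ring. Its ring runs C8, C6, C1, O3 and back to C8.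

Which bonds are new, and which are gone? C6-C8 is a new bond between the two molecules, and C1-O3 is a second new bond between them. C6-C1 drops to a single bond. C8-O3 drops to a single bond.

What sits at the reacting atoms in the product? C6 bears the chlorine and the hydrogen, and is drawn as one configuration of a stereocentre. C1 bears a carbonyl oxygen. Outside the ring, C8 is double-bonded to the carbon with the methyl and ethyl groups.

Both levels are run on one set of geometries, from B3LYP-D3(BJ)/def2-SVP; each reaction energy is taken between the separate, relaxed molecules of the two sides; all energies are electronic energies in the gas phase. The reaction energy of this step is -37.1 kcal/mol at B3LYP-D3(BJ)/def2-SVP, -30.7 kcal/mol at B3LYP-D3(BJ)/def2-TZVP; the shift is +6.4 kcal/mol. Among the 134 steps counted for this class, the median shift is +6.4 kcal/mol, with eight of ten between +5.9 kcal/mol and +7.2 kcal/mol; this step is among those counted and lies inside that span. For a further step of this class, add 6.4 kcal/mol to the value at B3LYP-D3(BJ)/def2-SVP, and the result estimates that step's reaction energy at B3LYP-D3(BJ)/def2-TZVP, with a margin of 0.8 kcal/mol, that span's farthest reach from its median; such a margin covers the move from one level to the other and says nothing of the error left at the second. On this step -37.1 kcal/mol plus 6.4 kcal/mol gives -30.7 kcal/mol, which is the value computed at B3LYP-D3(BJ)/def2-TZVP to the tenth. For steps of this kind the more reliable ωB97M-V/def2-TZVP puts the reaction energy about 7 kcal/mol lower than B3LYP-D3(BJ)/def2-TZVP does, which would make it about -38 kcal/mol for this step.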